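Student: For the step `c1c2c(n[c:4](o2)[O-:7])ccc1Cc1ccc(F)cc1.[CH2:2]([Br:1])C=C>>c1cc(ccc1Cc1ccc2n[c:4](oc2c1)[O:7][CH2:2]C=C)F.[Br-:1]`, I have met several numbers for one barrier, so what does "the barrier" actually mean?

Tutor: Begin with the bonds. O7-C2 forms and C2-Br1 breaks. In the reactants O7 carries the negative charge and is bonded to C4, and C2 is the methylene carbon bonded to Br1. In the products O7 is bonded to both C4 and C2, and Br1 stands alone as bromide. The fluorobenzyl group appears unchanged on both sides as drawn.

The step is a substitution of halide by an aryloxide.

So what is open? How high does the saddle point lie? In which kind of energy is that height stated? From what is it counted? Each number you have met describes one and the same saddle point, so let us take these questions patiently, one at a time.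

Let us fix one convention: barriers start from the separated molecules, as gas-phase electronic energy, if nothing else is said. Behind structures and energies stands OrbMol v2, a neural network potential. On that footing this step has a barrier of 5.6 kcal/mol above the separate molecules, in electronic energy. The barrier belongs to a single initial conformer.

Now change only the kind of energy. The free energy here treats its low modes after Grimme: the entropy of each vibration lies between that of a harmonic oscillator and that of a free rotor, the softer vibration standing closer to the rotor, while zero-point energy and enthalpy stay harmonic. In free energy (298 K, 1 atm, low modes after Grimme), the barrier from the separate molecules is 13.8 kcal/mol above its value in electronic energy. In this kind of energy the step has a barrier of 19.4 kcal/mol above the isolated molecules, in free energy.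

Next, from where is the barrier counted: from the separate molecules, or from the two partners bound to each other? The second count gives a barrier of 17.0 kcal/mol above the two partners' complex, in electronic energy. The electronic barrier is 11.4 kcal/mol higher from the complex of both partners than from the separate molecules. The same saddle point also carries a barrier of 18.6 kcal/mol above the complex of both partners, in free energy. The potential stands in for ωB97M-V in def2-TZVPD.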